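`CC(C)[C:5]([O:3][CH2:4][C:8]#[CH:6])=[CH2:1]`

An isopropyl group sits on C5, which also bears O3 and, through a double bond, the methylene end C1. O3 carries a second methylene carbon, C4, and C4 is joined to C8 of a terminal alkyne whose other carbon is C6. The step as drawn is `CC(C)[C:5]([O:3][CH2:4][C:8]#[CH:6])=[CH2:1]>>CC(C)[C:5](=[O:3])[CH2:1][CH:6]=[C:8]=[CH2:4]`. The step drawn here, read from left to right, is a propargyl Claisen-type [3,3]-sigmatropic rearrangement to an allene. On going from left to right, C1-C6 forms and O3-C4 breaks. C5-O3 rises to a double bond and C1-C5 drops to a single bond. C4-C8 rises to a double bond and the triple bond C8-C6 drops to a double bond, which leaves an allene across C6, C8 and C4. The isopropyl group stays on C5, now a ketone carbon bonded to C1. At the transition state the reacting atoms C1, C5, O3, C4, C8 and C6 form a ring of six atoms.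

The forecaster reasoned that a strong carbonyl double bond would replace an ether single bond and a carbon-carbon double bond, so the step should release much energy and the transition state should lie early. One would expect a single saddle, with both bond changes running through it in one stage. The forecaster expected O3-C4 to break ahead of C1-C6, with the carbon-oxygen bond stretched while the new bond would still be long. The forecaster argued that the linear alkyne would sit uneasily in the cyclic arrangement, and that this should raise the barrier.

Unless something else is named, an energy here is an electronic energy at B3LYP-D3(BJ)/def2-SVP in the gas phase, and a barrier is counted from the minimum at the reactant end of the path. Bond orders are Wiberg bond orders in the IAO basis and charges are IAO charges. The pairs to watch along the path are C1 with C6 and O3 with C4. At 3% of the stretch of the path in which the bonds change the electronic energy at B3LYP-D3(BJ)/def2-SVP in the gas phase is 16.7 kcal/mol above the minimum at the reactant end of the path, with C1-C6 at 2.63 Å (bond order 0.05), O3-C4 at 1.46 Å (0.89).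

Where does the transition state lie? The transition state lies at 42% of the stretch of the path in which the bonds change. The blind forecast that the transition state would be early holds: the two forming and breaking bonds have made 37% of their change in bond order at the transition state, on average: by that measure (under 40% early, over 60% late) it is early; where it lies on the way, in per cent of the stretch, is another measure.

The height of this saddle point comes out as a barrier of 31.1 kcal/mol in electronic energy above the minimum at the reactant end of the path at ωB97M-V/def2-TZVP//B3LYP-D3(BJ)/def2-SVP in the gas phase. The path's own energies give a barrier of 26.9 kcal/mol in electronic energy above the minimum at the reactant end of the path at B3LYP-D3(BJ)/def2-SVP in the gas phase. The blind forecast of 31.0 kcal/mol for the barrier in electronic energy above the minimum at the reactant end of the path at B3LYP-D3(BJ)/def2-SVP in the gas phase was 4.1 kcal/mol too high.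

In what sequence do C1-C6 and O3-C4 change? C1-C6 reaches half of its change at 47% of the stretch of the path in which the bonds change, and O3-C4 reaches half of its change at 51% of that stretch. The blind forecast that O3-C4 would change before C1-C6 along the path stays open: the calculation does not settle it. The forecast that the path would run in one stage holds: along the path the bonds change in one stage.

The next point again concerns C1-C6 and O3-C4. At 76% of the stretch of the path in which the bonds change the electronic energy at B3LYP-D3(BJ)/def2-SVP in the gas phase is 6.8 kcal/mol above the minimum at the reactant end of the path, with C1-C6 at 1.68 Å (bond order 0.86), O3-C4 at 2.04 Å (0.17). At 76% of that stretch the path is not yet at its end: the energy there lies 31.7 kcal/mol above the minimum at the product end of the path. The step has a reaction energy of -24.9 kcal/mol in electronic energy between the minima at the two ends of the path at B3LYP-D3(BJ)/def2-SVP in the gas phase.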